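`OCNN=[C:5]=[NH:9].[CH4:6]`

Seeing the two structures, the forecaster thought of a four-centre addition: the methane carbon would join the central carbon of the cumulene and a hydrogen would pass to the terminal nitrogen. The forecaster assumed that only the lone pair on N9 would assist that shift. It reasoned that methane would be the worst possible partner for such a step. The forecaster argued that the carbon-hydrogen bond of methane would be strong and unpolarised, and that its carbon would have no way to stabilise negative charge. The cost of breaking that bond in a constrained arrangement with no polar assistance should dominate the barrier. The forecaster guessed its figure for the climb above the complex from that cost. The forecaster expected C6-H6 to be well stretched at the transition state because so strong a bond would be cleaved. N9-H6 should already be substantially formed there. The forecaster reasoned that the bond being broken would be much stronger than the pi bond being sacrificed, which should push the transition state past the midpoint. It expected the exothermicity of the step to keep the transition state from being truly late. The forecaster concluded that the transition state would be central.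

What has to be known before any of this can be tested? Who is who, to begin with: partner A is `[CH4:6]`, which bears H6 and C6, and partner B is `[NH:9]=[C:5]=NNCO`, which bears C5 and N9. In the drawn structures, C5 stands between two nitrogens, N9 bears one hydrogen, and the far nitrogen carries a chain that ends in a hydroxyl group. Reading across the reaction, C6-C5 and N9-H6 form, C6-H6 breaks and C5-N9 drops to a single bond, and the reacting atoms make a ring of four atoms at the transition state.

Is there a saddle point between the two ends? The optimised structure has a single imaginary frequency of 1781i cm-1, and along the path the bonds change in one stage. Which motions make up that mode? Of the stretching of the three forming and breaking bonds in the imaginary mode, C6-H6 makes up 58%, and of the stretching of the three forming and breaking bonds in the imaginary mode, N9-H6 makes up 41%. Of the stretching of the three forming and breaking bonds in the imaginary mode, C6-C5 makes up 1%.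

The hydrogen is the atom that changes owner, so its old bond is the one to examine next. The calculation has C6-H6 measuring 1.10 Å at the reactant end of the path and then C6-H6 measuring 1.33 Å at the transition state. The forecast of 1.45 Å for C6-H6 was 0.12 Å too long.

What about the bond that receives it? The path closes with N9-H6 measuring 1.01 Å at the product end of the path, and the saddle point has N9-H6 measuring 1.39 Å at the transition state. As for this distance, the forecast of 1.35 Å for N9-H6 was 0.04 Å too short, which counts as a hit.

The new carbon-carbon bond remains to be measured. The saddle point holds C6-C5 measuring 1.86 Å, and the path closes with C6-C5 measuring 1.51 Å at the product end of the path.

How much bonding do such lengths stand for? That takes a definition: the bond orders are of Wiberg's kind, in the IAO basis and the charges are IAO charges, at B3LYP-D3(BJ)/def2-SVP. The saddle point carries a bond order of 0.51 for C6-C5 at the transition state, a bond order of 0.33 for N9-H6 and a bond order of 0.39 for C6-H6, with a bond order of 1.53 for C5-N9. Set against both ends of the path, C6-C5 has made 50% of its change in bond order, N9-H6 has made 36% of its change in bond order, and C6-H6 has made 60% of its change in bond order. At the transition state, C6-H6 is further along than N9-H6. The three forming and breaking bonds have made 49% of their change in bond order on average at the transition state. On the position of the saddle point, the blind forecast that the transition state would be central holds: the transition state is central.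

Where has the electron density gone by then? Partner A has given up 0.20 e of charge at the transition state, and partner B has taken up 0.20 e of charge at the transition state. The travelling atom carries H6 with a charge of 0.15 e at the reactant end of the path and H6 with a charge of 0.31 e at the transition state. The atom receiving it carries N9 with a charge of -0.44 e at the reactant end of the path and N9 with a charge of -0.55 e at the transition state. Which frontier orbitals of the two molecules lie closer? The gap from the HOMO of partner A to the LUMO of partner B at B3LYP-D3(BJ)/def2-SVP, 11.0 eV, is larger than the gap from the HOMO of partner B to the LUMO of partner A at B3LYP-D3(BJ)/def2-SVP, 8.1 eV.

Now the energies, and a convention has to be fixed for them: unless something else is named, an energy here is an electronic energy at ωB97M-V/def2-TZVP on geometries from B3LYP-D3(BJ)/def2-SVP in the gas phase, and a barrier is counted from the complex of the two partners. What does it cost to bend the two molecules into the shape of the saddle point? The electronic distortion energy of partner B at B3LYP-D3(BJ)/def2-SVP in the gas phase, 36.2 kcal/mol, is larger than that of partner A, 30.1 kcal/mol.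

What is the balance between the two ends? The step comes with a reaction energy in electronic energy between the minima at the two ends of the path at ωB97M-V/def2-TZVP//B3LYP-D3(BJ)/def2-SVP in the gas phase that comes to -25.1 kcal/mol.

One question is left: how high is the climb from the complex? Keeping the structures of the saddle point and of the minima on both sides as B3LYP-D3(BJ)/def2-SVP gave them, the barrier in electronic energy above the complex of the two partners in the gas phase is 73.5 kcal/mol at B3LYP-D3(BJ)/def2-SVP, 75.3 kcal/mol at M06-2X/def2-TZVP and 74.7 kcal/mol at ωB97M-V/def2-TZVP. The blind forecast of 68.0 kcal/mol for the barrier in electronic energy above the complex of the two partners at ωB97M-V/def2-TZVP//B3LYP-D3(BJ)/def2-SVP in the gas phase was 6.7 kcal/mol too low.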